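Which groups sit on the reacting atoms of `C[S@:2](=[O:6])[CH:4]1CC(C(F)F)(C(F)F)[CH2:3]1>>C[S:2][OH:6].FC(F)C1(C(F)F)C[CH:4]=[CH:3]1`? C4 is a carbon of a cyclobutane ring and carries the methylsulfinyl group through S2, which bears a methyl group and the sulfoxide oxygen O6. C3, its ring neighbour, is a methylene carbon, and H3 is one of its two hydrogens. Beside C3 stands the ring's quaternary carbon with two difluoromethyl groups; beside C4 stands the remaining ring methylene.

The step drawn here, read from left to right, is a sulfoxide syn elimination.

Which bonds change between these atoms? The C4-S2 bond breaks and the H3-C3 bond breaks. H3 ends on oxygen, where the H3-O6 bond forms.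

What is new in the products? C3-C4 rises to a double bond, which makes the ring a cyclobutene, and C3 and C4 each bear one hydrogen. S2 bears the methyl group and O6 through single bonds, and O6 bears the former H3 as a hydroxyl group.

Gas phase, electronic energies, barriers from the reactant at its lowest located minimum; the geometries come from B3LYP-D3(BJ)/def2-SVP. Between B3LYP/def2-SVP and B3LYP-D3(BJ)/def2-SVP this step's barrier moves by +0.8 kcal/mol: from 28.1 kcal/mol to 28.9 kcal/mol. In its class the 121 steps computed alike have a median move of +1.0 kcal/mol; eight of ten are found in the span from +0.1 kcal/mol to +2.1 kcal/mol: this step lies inside that span. The allowance is larger than the size of the class's median move, +1.0 kcal/mol, and carries more weight; for a next step computed alike expect the barrier at B3LYP-D3(BJ)/def2-SVP within 1.1 kcal/mol of its barrier at B3LYP/def2-SVP plus the class's median: of the steps counted, eight of ten or more bear that out. This step's own barriers, 28.1 kcal/mol at B3LYP/def2-SVP and 28.9 kcal/mol at B3LYP-D3(BJ)/def2-SVP, differ by 0.8 kcal/mol; once the median is added the distance is 0.2 kcal/mol (the sum: 29.1 kcal/mol): within the allowance. The 121 steps counted do not include this step. A basis as small as def2-SVP describes oxidised sulfur poorly. With the geometries unchanged, a better level, ωB97M-V/def2-TZVP, gives this step a barrier of 41.2 kcal/mol.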